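`N[C:1](N)=[N:7]O.C[CH:6]=[CH2:2]`

C2-C1, C6-N7, C6-C2 and C1-N7 are the bonds to settle in `N[C:1](N)=[N:7]O.C[CH:6]=[CH2:2]>>C[C@H:6]1[N:7](O)[C:1](N)(N)[CH2:2]1`. The steps classed with this one are steps that start from two molecules, taken from a public data set and computed anew; they share one pattern of bonds with it: a carbon-carbon bond forms, a carbon-nitrogen bond forms, a carbon-carbon double bond becomes a single bond and a carbon-nitrogen double bond becomes a single bond. The sorting looks at the changing bonds and at which of them share an atom, at nothing beyond in the molecules; the members hold up to 10 non-hydrogen atoms.

What are the two molecules? One is a hydroxyguanidine: a carbon, C1, carries two amino groups and a double bond to N7, and N7 carries a hydroxyl group. The other is propene, whose double bond joins C6 to C2. C6 carries a methyl group and one hydrogen, and C2 is the methylene end.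

Which atom meets which? The methylene end of propene bonds to the guanidine carbon, so C2-C1 forms. The methyl-bearing carbon bonds to the guanidine nitrogen, so C6-N7 forms. Of the two double bonds, C6-C2 drops to a single bond and C1-N7 drops to a single bond.

What is new in the product? It holds a saturated four-membered ring of one nitrogen and three carbons, an azetidine. C1 is now a ring carbon with both amino groups, N7 a ring nitrogen with the hydroxyl group, C2 a ring methylene, and C6 a stereocentre with the methyl group.

Electronic energies in the gas phase, barriers from the separated molecules; both levels on geometries from B3LYP-D3(BJ)/def2-SVP. From B3LYP-D3(BJ)/def2-SVP to ωB97M-V/def2-TZVP this step's barrier goes from 55.3 kcal/mol to 56.9 kcal/mol: by +1.6 kcal/mol. In its class, 85 steps computed alike, the same change comes to +2.7 kcal/mol in the median and to between +1.2 kcal/mol and +4.6 kcal/mol in eight of ten: this step lies inside that span. Take the barrier at B3LYP-D3(BJ)/def2-SVP of a next step computed alike and add the median of its class; the barrier at ωB97M-V/def2-TZVP should lie within 1.9 kcal/mol of that: it held in eight of ten or more of these steps. This step's own barriers, 55.3 kcal/mol at B3LYP-D3(BJ)/def2-SVP and 56.9 kcal/mol at ωB97M-V/def2-TZVP, differ by 1.6 kcal/mol; the class's median added gives a sum of 58.0 kcal/mol, 1.1 kcal/mol away: within the allowance. This step is itself among the 85 steps counted.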